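In `Cl[C:6]#[N+:1][O-:2].CN(C)[C:5]#[N:8]>>CN(C)[c:5]1[o:2][n:1][c:6](Cl)[n:8]1`, the bonds that have to be made are C6-N8 and O2-C5, and those that cannot stay as drawn are the triple bonds C6-N1 and N8-C5. As drawn, from left to right, this step is a 1,3-dipolar cycloaddition of a nitrile oxide to a nitrile.

The nitrile oxide, `Cl[C:6]#[N+:1][O-:2]`, is an unbranched chain of chlorine, C6, N1 and O2. C6 carries the chlorine atom and is triple-bonded to N1. N1 carries the formal positive charge and is singly bonded to O2, which carries the formal negative charge and is bonded to nothing else. The nitrile, `CN(C)[C:5]#[N:8]`, has C5 triple-bonded to N8. C5 also carries a dimethylamino group through its nitrogen, the one substituent of this nitrile, and N8 is a terminal atom that bears nothing beyond C5.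

The reacting atoms pair across the two molecules. C6, the carbon end of the nitrile oxide, meets N8, the nitrogen end of the nitrile, and O2, the oxygen end, meets C5, the carbon that holds the dimethylamino group. At the saddle point the reacting atoms form a ring of five atoms, running N1, O2, C5, N8, C6.

The product, `CN(C)[c:5]1[o:2][n:1][c:6](Cl)[n:8]1`, is new in its closed ring of five atoms, made by C6-N8 and O2-C5, and neither C6-N1 nor N8-C5 is triple in it. The formal charges are gone. C6 still bears the chlorine atom and C5 the dimethylamino group, and no atom of either reactant is lost.

Geometries from B3LYP-D3(BJ)/def2-SVP; on them electronic energies in the gas phase, barriers from the separated molecules. This step's barrier reads 11.3 kcal/mol at M06-2X/def2-TZVP and 8.5 kcal/mol at ωB97M-V/def2-TZVP, a move by -2.8 kcal/mol. The class's own record, 63 steps computed alike: a median move of -2.9 kcal/mol, eight of ten from -3.3 kcal/mol to -2.3 kcal/mol: this step lies inside that span. A next step of this class computed alike: its barrier at M06-2X/def2-TZVP plus the class's median, give or take 0.6 kcal/mol, is what to expect at ωB97M-V/def2-TZVP: it held in eight of ten or more of these steps. For this step the sum is 8.4 kcal/mol and the barrier at ωB97M-V/def2-TZVP 8.5 kcal/mol: 0.1 kcal/mol apart, within the allowance; taken as it is, the barrier at M06-2X/def2-TZVP misses that at ωB97M-V/def2-TZVP by 2.8 kcal/mol; this step is one of the 63 steps counted.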